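We begin with what stays put: every bond on the board survives the step, and the start and end share a single drawing. The step, each time, is a rotation about the bond from carbon to nitrogen in an N-aryl amide. Each axis joins a carbonyl carbon to a nitrogen that carries a hydrogen and a ring, and all our numbers come from one calculation. OrbMol v2 (a neural network potential) yielded the energies and structures.

We first draw `n1c([nH]cc(F)[c:6]1[NH:2][C:5](=[O:4])CCCS(=[O:3])(c1ccccc1)=O)=O`, case A. Here C5 carries O4 and a short chain ending in a phenyl sulfonyl group, whose oxygen O3 can swing toward H2, while N2 joins C6 of a fluorinated pyrimidinone ring. The side of O4 of case A is held by H2 at the start and by C6 at the end.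

Beside it we draw `c1c2c(cccc2)nc(-n2[n:8]c(cc2-c2ccc(C)cc2)[C:10]([NH:7][c:12]2c(nc(Cl)cc2)Cl)=[O:11])c1`, case B. Now C10 sits on a pyrazole ring, next to ring atom N8, and N7 joins C12 of a dichloropyridine ring; the pyrazole also bears a tolyl group and a quinoline. At the start C12 of case B stands on the side of O11, and at the end H7 does.

Then comes `Cc1onc([c:15]1[C:18]([NH:14][c:16]1c(=O)c(=O)c1N1CCC(CC1)Cc1ccccc1)=[O:17])C`, case C. Here C18 hangs from C15 of a dimethylisoxazole ring, and N14 joins C16 of a cyclobutenedione ring, whose neighbouring carbon carries the nitrogen of a benzylpiperidine. C16 and H14 of case C trade places: C16 is on the side of O17 at the start, H14 at the end.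

How do the barriers rank across this set, with such different neighbours around one kind of axis? We follow each axis bond through the step, then any contact beside it, then any neighbouring bond that turns along with it.

Barriers count from the starting form, in gas-phase electronic energy. We start by writing an 8.9 kcal/mol barrier for case A. A single starting conformer stands behind each barrier. At the saddle point C5-N2 of case A comes to 1.44 Å; it is 1.40 Å at the start and 1.40 Å at the end. At the start the contact H2···O3 of case A is 3.5 Å, at the saddle point 2.3 Å, at the end 2.9 Å. The end of case A lies 3.3 kcal/mol above the start.

Our board then gains a saddle point 14.6 kcal/mol above the start for case C. C18-N14 of case C reads 1.46 Å at the saddle, against 1.38 Å at the start and 1.39 Å at the end. The group joined through C15-C18 of case C turns as well. N14-C16 of case C turns as well on the way. The end of case C lies 3.6 kcal/mol above the start. OrbMol v2 mimics ωB97M-V in def2-TZVPD.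

Finally we write down a 21.9 kcal/mol barrier for case B. C10-N7 of case B moves from 1.37 Å through 1.45 Å at the saddle to 1.38 Å. The contact H7···N8 of case B is 2.2 Å at the start, 3.5 Å at the saddle and 3.9 Å at the end. A turn about N7-C12 of case B comes with the motion. Each molecule has one computed transition state here, and more may exist. Counted from the start, the final form of case B is 6.1 kcal/mol higher.

From the lowest barrier to the highest the order is case A, case C, case B. We add a caution beside that ordering before we put the pen down. The molecules differ in more than the groups next to the axis.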